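Start with the rings: each of these molecules has a pyrrole ring joined by one single bond to a benzene ring. You have molecule A, `Cc1cc(Cl)ccc1[C@H]1c2c([cH:5][c:8](-[c:7]3[cH:2]ccc[c:6]3[O:1]C)[n:9]2[CH:3](C)C)C(=O)N1c1cc(Cl)ccc1C`, where C8 of the pyrrole holds C7 of the benzene and the pyrrole is also fused to a five-membered lactam ring. You also have molecule B, `Clc1ccc([C@H:13](n2ccnc2)[c:17]2c[nH][cH:11][c:15]2-[c:10]2[c:16](-[c:18]3scc[cH:14]3)cc(Cl)c[cH:19]2)c(Cl)c1`, where C15 of the pyrrole holds C10 of the benzene and the pyrrole stands alone, with no ring fused to it. The step, each time, is the passage of two linked aromatic rings through one plane. That much is shared; what differs at the joint is the place of the ring nitrogen. In molecule A, N9 is bonded to C8 itself, whereas in molecule B the ring nitrogen is bonded to C11 and stands one atom away from C15. The origin of both geometries and energies is a neural network potential named OrbMol v2.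

Take the first drawing. What stands beside the joint? Next to the axis of molecule A, N9 bears a branched alkyl carbon, C5 bears a hydrogen, C6 bears a methoxy group and C2 bears a hydrogen. Going through the plane brings C6 of molecule A past C5 and C2 past N9. How far does the ring swing? The twist about C7-C8 of molecule A goes from about 65° before the turn to 6° in the transition structure and to about 60° after the turn. N9-C3 of molecule A turns as well on the way. Where C6 of molecule A passes C5, O1···H5 closes to 2.06 Å at the transition state. Gas-phase electronic energy is meant, measured from the starting minimum. You pay an 11.8 kcal/mol barrier for molecule A. One starting conformer of each molecule was followed. The end minus the start of molecule A is 0.4 kcal/mol, too little to call one the lower. The potential approximates ωB97M-V/def2-TZVPD.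

Now go to the second drawing. What surrounds the joint this time? Around C15-C10 of molecule B, C16 bears an aryl ring, C19 bears a hydrogen, C17 bears a branched alkyl carbon and C11 bears a hydrogen. Going through the plane brings C17 of molecule B past C19 and C11 past C16. And the swing? At the saddle point the angle between the two ring planes of molecule B comes to 1°; it is about 80° before the turn and about 45° after the turn. Where C17 of molecule B passes C19, the nearest approach is H13···H19 at 1.93 Å. On the edge where C11 of molecule B faces C16, the closest contact at the transition state is H11···C18 at 2.35 Å. A turn about C16-C18 of molecule B comes with the motion. What is the bill here? It comes to a climb of 6.0 kcal/mol to the saddle point for molecule B. Each molecule has a single computed transition state here, and others may exist. The end of molecule B lies at 0.3 kcal/mol against the start, which counts as level.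

Now set the two side by side. Molecule B passes over a barrier 5.8 kcal/mol lower than that of molecule A. Before you credit the joint alone, look at the far ends of both drawings: two chlorinated benzene rings on the lactam in molecule A, an imidazole ring and a chlorinated benzene ring on the carbon attached to C17 in molecule B. These molecules differ in more than the groups beside the axis.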